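`Cl/[CH:1]=[CH:8]/[CH:5]=[CH2:3].COC(=O)[C:4](Cl)=[CH2:2]`

Two new bonds have to be made here, C3-C4 and C1-C2, and nothing has to be broken outright. The diene `Cl/[CH:1]=[CH:8]/[CH:5]=[CH2:3]` offers its two ends, C3 and C1. The alkene `COC(=O)[C:4](Cl)=[CH2:2]` offers C4, which carries both a chlorine and the methyl ester group, and its methylene end C2. Alongside the new bonds, C3-C5 drops to a single bond, C8-C1 drops to a single bond and C4-C2 drops to a single bond, while C5-C8 rises to a double bond. The product `COC(=O)[C@@:4]1(Cl)[CH2:3][CH:5]=[CH:8][C@H:1](Cl)[CH2:2]1` is a cyclohexene with one chlorine on C1 and the other on C4 next to the ester.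

At the saddle point the reacting atoms form a ring of six atoms, with the diene s-cis and the approach exo. That geometry, like the minima on both sides of it, was optimised at B3LYP-D3(BJ)/def2-SVP, and all other levels are single points on those structures.

How high is the barrier, and how does the number depend on the level at which it is quoted? A word on conventions: what follows is electronic energy at B3LYP-D3(BJ)/def2-SVP in the gas phase wherever nothing else is named, with each barrier counted from the separated molecules. The geometry's own level gives a barrier of 11.6 kcal/mol in electronic energy above the separated molecules at B3LYP-D3(BJ)/def2-SVP in the gas phase. The ring closure comes with a reaction energy in electronic energy between the separate, relaxed molecules of the two sides at B3LYP-D3(BJ)/def2-SVP in the gas phase that comes to -48.7 kcal/mol.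

What does another basis set give under the same name? The answer is a barrier of 11.7 kcal/mol in electronic energy above the separated molecules at B3LYP-D3(BJ)/6-31G(d)//B3LYP-D3(BJ)/def2-SVP in the gas phase. By the computed values, going from B3LYP-D3(BJ)/def2-SVP to B3LYP-D3(BJ)/6-31G(d)//B3LYP-D3(BJ)/def2-SVP, in electronic energy in the gas phase, moves the barrier, counted from the separated molecules, by 0.1 kcal/mol, which counts as about the same.

Next come the two levels built on a different recipe. One of them yields a barrier of 15.0 kcal/mol in electronic energy above the separated molecules at M06-2X/6-311+G(d,p)//B3LYP-D3(BJ)/def2-SVP in the gas phase. Against the starting level, going from B3LYP-D3(BJ)/def2-SVP to M06-2X/6-311+G(d,p)//B3LYP-D3(BJ)/def2-SVP, in electronic energy in the gas phase, raises the barrier, counted from the separated molecules, by 3.4 kcal/mol. Its companion returns a barrier of 17.7 kcal/mol in electronic energy above the separated molecules at M06-2X/def2-TZVP//B3LYP-D3(BJ)/def2-SVP in the gas phase. For that one, going from B3LYP-D3(BJ)/def2-SVP to M06-2X/def2-TZVP//B3LYP-D3(BJ)/def2-SVP, in electronic energy in the gas phase, raises the barrier, counted from the separated molecules, by 6.0 kcal/mol.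

One level remains, and it puts the saddle point at a barrier of 18.1 kcal/mol in electronic energy above the separated molecules at ωB97X-D/6-311+G(d,p)//B3LYP-D3(BJ)/def2-SVP in the gas phase. Here going from B3LYP-D3(BJ)/def2-SVP to ωB97X-D/6-311+G(d,p)//B3LYP-D3(BJ)/def2-SVP, in electronic energy in the gas phase, raises the barrier, counted from the separated molecules, by 6.4 kcal/mol.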